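Start with what you can read off the drawing, `C=[CH:9]/[CH:8]=[C:1](/N)[N:3](N)N>>N[C:1]#[CH:8].C=[CH:9][N:3](N)N`: C1 carries an amino group and the nitrogen N3, N3 carries two amino groups of its own, and next door C8 holds one hydrogen and a vinyl group, whose inner carbon is C9. In this step, as in every member of its class, a carbon-nitrogen bond forms, a carbon-carbon bond breaks, a carbon-nitrogen bond breaks and a carbon-carbon double bond becomes a triple bond; the members are steps that start from one molecule, all from a public data set and recomputed here. For the class it counts which bonds change and which of them share an atom, nothing else in the molecule; no member has more than 10 non-hydrogen atoms. What kind of molecule is the reactant? It is a single open chain of four carbons with two double bonds, one between C1 and C8, the other between C9 and the methylene end, and all four nitrogens of the molecule hang from C1, directly or through N3. Which bonds change, and between which atoms? Take C9: C8-C9 breaks and N3-C9 forms, with the vinyl group as the unit that changes its partner. Now take C1: N3-C1 breaks and C1-C8 rises to a triple bond. Where do the reacting atoms stand at the saddle point? N3, C1, C8 and C9 form a ring of four atoms there. And what do you get out of it? Two molecules: `[CH:8]#[C:1]N`, whose new triple bond ends in the amino group on C1 and the hydrogen on C8, and `C=[CH:9][N:3](N)N`, whose N3 now bears the vinyl group beside its two amino groups. The geometries come from B3LYP-D3(BJ)/def2-SVP; the barriers, electronic energies in the gas phase, count from the minimum at the reactant end of the path. At B3LYP/def2-SVP this step's barrier is 88.0 kcal/mol, at B3LYP-D3(BJ)/def2-SVP 86.8 kcal/mol: a move by -1.2 kcal/mol. Among the 56 steps of its class computed alike the median move is -0.1 kcal/mol; between -1.1 kcal/mol and +0.5 kcal/mol lie eight of ten: this step lies under the lower end of that span. A small median move, -0.1 kcal/mol: the allowance is what to mind; for a next step computed alike expect the barrier at B3LYP-D3(BJ)/def2-SVP within 1.0 kcal/mol of its barrier at B3LYP/def2-SVP plus the class's median: the sum lay that near in eight of ten or more of the steps counted. If nothing is added, this step's barrier at B3LYP/def2-SVP is 1.2 kcal/mol off the one at B3LYP-D3(BJ)/def2-SVP; the class's median added gives a sum of 87.9 kcal/mol, 1.1 kcal/mol away: outside the allowance. The 56 steps counted include this step.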